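How high is the barrier of the step `COC(=O)C[C:3]1=[C:10](Cl)[C:6](=[O:1])[C:7](=[O:5])[O:8]1>>COC(=O)C[C:3]([C:10](Cl)=[C:6]=[O:1])=[O:8].[C-:7]#[O+:5]`, and how does the figure change with the way it is quoted?

Two bonds have to break, O8-C7 and C7-C6, and no bond forms between atoms that were apart. The ring of the reactant has five atoms. These two breaks take C7 out of it, carrying O5 away as `[C-:7]#[O+:5]`, and the open chain `COC(=O)C[C:3](=[O:8])[C:10](Cl)=[C:6]=[O:1]` remains. The other changes are changes of bond order among atoms that stay joined. O8-C3 rises to a double bond, and C3 is then a ketone carbon. C10-C3 drops to a single bond. C6-C10 rises to a double bond, and C6 then stands between C10 and O1 as the ketene carbon. C7-O5 gains triple-bond character. The chlorine stays on C10, and the methylene group with its ester group stays on C3.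

As drawn, from left to right, this step is a loss of carbon monoxide from a furan-2,3-dione to an alpha-oxoketene.

Three things are open. How high is the saddle point between these structures? How far does that height move when the same geometries are evaluated at other levels, or in a continuum solvent? And where, in energy, does the step end?

Barriers are counted from the reactant at its lowest located minimum; unless something else is named they are given in electronic energy, in the gas phase, at ωB97M-V/def2-TZVP//B3LYP-D3(BJ)/def2-SVP. On that footing, the step has to pass a 29.4 kcal/mol barrier in electronic energy above the reactant at its lowest located minimum at ωB97M-V/def2-TZVP//B3LYP-D3(BJ)/def2-SVP in the gas phase.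

The level of theory comes next. Keeping the structures of the saddle point and of the minima on both sides as B3LYP-D3(BJ)/def2-SVP gave them, the barrier in electronic energy above the reactant at its lowest located minimum in the gas phase is 29.3 kcal/mol at B3LYP-D3(BJ)/def2-SVP, 26.6 kcal/mol at B3LYP-D3(BJ)/def2-TZVP, 29.1 kcal/mol at M06-2X/6-311+G(d,p), 36.6 kcal/mol at PBE0-D3(BJ)/def2-SVP and 29.4 kcal/mol at ωB97M-V/def2-TZVP. Each of these can be set against the level that supplied the geometries. For the same functional with a new basis set, going from B3LYP-D3(BJ)/def2-SVP to B3LYP-D3(BJ)/def2-TZVP//B3LYP-D3(BJ)/def2-SVP, in electronic energy in the gas phase, lowers the barrier, counted from the reactant at its lowest located minimum, by 2.7 kcal/mol. Turning to a different functional and a different basis set, going from B3LYP-D3(BJ)/def2-SVP to M06-2X/6-311+G(d,p)//B3LYP-D3(BJ)/def2-SVP, in electronic energy in the gas phase, moves the barrier, counted from the reactant at its lowest located minimum, by 0.2 kcal/mol, which counts as about the same. With a different functional on the original basis set, going from B3LYP-D3(BJ)/def2-SVP to PBE0-D3(BJ)/def2-SVP//B3LYP-D3(BJ)/def2-SVP, in electronic energy in the gas phase, raises the barrier, counted from the reactant at its lowest located minimum, by 7.3 kcal/mol.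

The medium is the last thing varied. One solvent enters through two models: going from the gas phase to a conductor-like polarizable continuum model of acetonitrile at B3LYP-D3(BJ)/def2-SVP, in electronic energy, raises the barrier, counted from the reactant at its lowest located minimum, by 3.1 kcal/mol, and going from the gas phase to the SMD (solvation model based on density) continuum model of acetonitrile at B3LYP-D3(BJ)/def2-SVP, in electronic energy, raises the barrier, counted from the reactant at its lowest located minimum, by 4.5 kcal/mol. A second solvent enters in the same way: going from the gas phase to a conductor-like polarizable continuum model of toluene at B3LYP-D3(BJ)/def2-SVP, in electronic energy, raises the barrier, counted from the reactant at its lowest located minimum, by 1.7 kcal/mol, and going from the gas phase to the SMD (solvation model based on density) continuum model of toluene at B3LYP-D3(BJ)/def2-SVP, in electronic energy, raises the barrier, counted from the reactant at its lowest located minimum, by 2.7 kcal/mol.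

That leaves the question of where the step leads. The step has a 19.5 kcal/mol reaction energy in electronic energy between the minima at the two ends of the path at B3LYP-D3(BJ)/def2-SVP in the gas phase. It has a 14.1 kcal/mol reaction energy in electronic energy between the minima at the two ends of the path at ωB97M-V/def2-TZVP//B3LYP-D3(BJ)/def2-SVP in the gas phase.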